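`FC(F)(F)[C:8]([CH:3]=[C:5]=[O:6])=[O:4].O=[N+]([O-])c1cccc([CH:2]=[O:10])c1>>O=[N+]([O-])c1cccc([C@H:2]2[O:4][C:8](C(F)(F)F)=[CH:3][C:5](=[O:6])[O:10]2)c1`

`C[C:8](=[O:4])[CH:3]=[C:5]=[O:6].O=[N+]([O-])c1cccc([CH:2]=[O:10])c1>>C[C:8]1=[CH:3][C:5](=[O:6])[O:10][C@H:2](c2cccc([N+](=O)[O-])c2)[O:4]1`

Taken from left to right as drawn, each of the two reactions is a [4+2] cycloaddition of an alpha-oxoketene with a carbonyl compound to a 1,3-dioxin-4-one.

Single change between the two: the group on C8, a trifluoromethyl group in the trifluoromethyl member and a methyl group in the methyl member. Left-hand side of each member: an alpha-oxoketene and an aromatic aldehyde with a nitro group on its ring, meta to the carbon bearing C2. In the oxoketene, C8 carries the ketone oxygen O4 and is bonded to C3; C3 is bonded to the ketene carbon C5, which carries O6. The aldehyde brings C2 and its oxygen O10. Right-hand side of each member: one molecule, with a six-membered ring running C2, O4, C8, C3, C5, O10 and closing back on C2.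

For both members, two bonds form: O4-C2 and C5-O10. O4-C8 drops to a single bond, C3-C5 drops to a single bond, C2-O10 drops to a single bond, and C8-C3 rises to a double bond. No pair of atoms bonded on the left stands unbonded on the right.

The changed group sits on C8 on both sides, directly on an atom whose bonds change. On the left it stands on the ketone carbon; on the right, on the ring carbon between O4 and C3. O4, one end of the new O4-C2 bond, is next to C8, and C5-O10 is further off, beyond C3.

Reaction energies are ranked with their signs, the more negative being the lower, and not ranked at 1.0 kcal/mol or less apart; structures are not part of the comparison: reactants and products are those optimised at B3LYP-D3(BJ)/def2-SVP for both levels; a reaction energy is, for both members, the difference between the separate, relaxed molecules of the two sides, left-hand side subtracted from right-hand side; what is compared throughout is the electronic reaction energy in the gas phase.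

The trifluoromethyl member has a reaction energy of -28.4 kcal/mol at M06-2X/def2-TZVP, the methyl member one of -30.5 kcal/mol: a difference of 2.1 kcal/mol, and the methyl member lies lower.

For the reaction energy at ωB97M-V/def2-TZVP the calculation returns -27.0 kcal/mol for the trifluoromethyl member and -28.9 kcal/mol for the methyl member: the methyl member is lower in reaction energy by 1.9 kcal/mol.

On paper, the methyl member's reaction forwards and the trifluoromethyl member's backwards add up to an exchange, whose energy is the methyl member's reaction energy less the trifluoromethyl member's.

The trifluoromethyl member's reaction energy shifts by +1.4 kcal/mol between M06-2X/def2-TZVP and ωB97M-V/def2-TZVP; the methyl member's shifts by +1.6 kcal/mol; the difference between the two changes by 0.2 kcal/mol, from -2.1 kcal/mol to -1.9 kcal/mol.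

For this class the count runs over 828 pairs, which draw on 470 reactions: this change of level shifts a reaction energy by 1.9 kcal/mol and the difference within a pair by 0.3 kcal/mol, median sizes; in eight pairs out of ten the difference changes by at most 0.5 kcal/mol; ranking is possible at M06-2X/def2-TZVP for 571 pairs: at ωB97M-V/def2-TZVP the ranking comes out the same in 531, opposite in none, too close to call in 40; this pair was itself counted for the class.

For one more pair from the class, take the difference at ωB97M-V/def2-TZVP to be its value at M06-2X/def2-TZVP: within 0.5 kcal/mol of that value eight times out of ten; the ranking is kept in 531 of 571 ranked pairs; one reaction energy alone shifts by 1.9 kcal/mol in the median, at least double the 0.3 kcal/mol of a difference; the 0.5 kcal/mol reflects how the differences scatter, not how accurate either level is.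

Carried over unchanged, this pair's difference would be off by 0.2 kcal/mol, within the 0.5 kcal/mol allowed; and the methyl member keeps the lower reaction energy from M06-2X/def2-TZVP to ωB97M-V/def2-TZVP.

How often such an estimate holds was counted on some computed cases of the class; for further cases it may hold less often.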